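Groups at the reacting atoms, straight off the drawing of `FC(F)(F)[C:1]#[N+:2][O-:5].COC[C:9](C(F)F)=[O:3]>>COC[C@@:9]1(C(F)F)[O:5][N:2]=[C:1](C(F)(F)F)[O:3]1`: C1 carries a trifluoromethyl group, and C9 carries a difluoromethyl group and a methoxymethyl group. As drawn, from left to right, this step is a 1,3-dipolar cycloaddition of a nitrile oxide to a carbonyl group.

The nitrile oxide is `[O-:5][N+:2]#[C:1]C(F)(F)F`. Its three reacting atoms make a chain: C1 triple-bonded to N2, N2 single-bonded to O5, with a formal plus on N2 and a formal minus on O5. Besides N2, C1 has just the trifluoromethyl carbon attached, with its three fluorines.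

The other molecule, `COC[C:9](=[O:3])C(F)F`, is a ketone, with C9 double-bonded to O3. C9 has no hydrogen on it. The difluoromethyl carbon attached to C9 holds two fluorines and one hydrogen. The methoxymethyl group reaches C9 through its methylene carbon, and the ether oxygen on that methylene carries a methyl group.

Two bonds form in this step: C1-O3 joins the ketone oxygen to the nitrile oxide carbon, and O5-C9 joins the nitrile oxide oxygen to the ketone carbon. C1-N2 drops to a double bond, and O3-C9 drops to a single bond. O5-N2 is drawn single on both sides of the arrow. Nothing breaks as drawn, and no atom leaves.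

New in `COC[C@@:9]1(C(F)F)[O:5][N:2]=[C:1](C(F)(F)F)[O:3]1` is a five-membered ring running C1, O3, C9, O5, N2, with no formal charges left. C9 now bears O3, O5 and its two original groups, which makes it a stereocentre, drawn in one configuration. C1 bears O3, the trifluoromethyl group and its double bond to N2.

The geometries come from B3LYP-D3(BJ)/def2-SVP; the barriers, electronic energies in the gas phase, count from the separated molecules. The barrier of this step: 15.2 kcal/mol at B3LYP/def2-SVP; 8.6 kcal/mol at B3LYP-D3(BJ)/def2-SVP; the move, -6.6 kcal/mol. Over 47 steps of the class, computed alike, that change has a median of -5.5 kcal/mol; its middle eight tenths run from -6.6 kcal/mol to -4.8 kcal/mol: this step lies at the lower edge of that span. A next step of this class computed alike: its barrier at B3LYP/def2-SVP plus the class's median, give or take 1.1 kcal/mol, is what to expect at B3LYP-D3(BJ)/def2-SVP: it held in eight of ten or more of these steps. On this step itself 15.2 kcal/mol with the median added gives 9.7 kcal/mol, 1.1 kcal/mol from the 8.6 kcal/mol at B3LYP-D3(BJ)/def2-SVP: within that allowance; taken as it is, the barrier at B3LYP/def2-SVP misses that at B3LYP-D3(BJ)/def2-SVP by 6.6 kcal/mol; this step is itself among the 47 steps counted.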